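Start with the groups that sit on the reacting atoms, and read them off this reaction: `Clc1ccccc1/[CH:9]=[CH:7]/[CH2:8][B:6]1OCCO1>>Clc1ccccc1[C@H:9]([CH:7]=[CH2:8])[B:6]1OCCO1`. As drawn, from left to right, this step is a 1,3-borotropic shift of an allylboron compound. What do you find at B6 on the left? You find three bonds: two to the oxygens of a ring and one to C8. That ring has five members: one boron, two oxygens and two carbons. And C8? It is a methylene carbon, with two hydrogens, bonded to B6 and to C7. Next along the chain, C7 carries one hydrogen and is joined to C9 by a double bond, which is drawn trans. C9 carries one hydrogen and the aryl group, a benzene ring with a chlorine on the carbon next to the point of attachment.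

Now turn to the right-hand side. What is new there? B6-C9 is a new bond, and B6-C8 is gone: boron passes from C8 to C9. C8-C7 rises to a double bond, and C7-C9 drops to a single bond. What do you see at the reacting atoms now? C8 has become a methylene end, and with C7 it forms a vinyl group. C9 now bears four different groups: a hydrogen, the aryl group, the boron of the ring and the vinyl group. That makes C9 a stereocentre, and the drawing gives it one configuration. The molecule on the right is an isomer of the one on the left.

The energies are electronic, in the gas phase; by reaction energy is meant the difference between the reactant and the product, each at its lowest located minimum; both levels are run on one set of geometries, from B3LYP-D3(BJ)/def2-SVP. For this step the calculation gives a reaction energy of 8.0 kcal/mol at B3LYP/def2-SVP and of 3.6 kcal/mol at B3LYP-D3(BJ)/def2-SVP, a shift of -4.4 kcal/mol. For this class (211 counted steps), the median shift is -1.9 kcal/mol and eight of ten fall between -2.9 kcal/mol and -0.8 kcal/mol; this step, one of those counted, lies under that span. As to a further step of the class, the reaction energy at B3LYP-D3(BJ)/def2-SVP is estimated as the one at B3LYP/def2-SVP less 1.9 kcal/mol; the margin is 1.1 kcal/mol, that span's farthest reach from its median; it is the shift's spread that the margin measures: how near either level comes to the true value is another matter. Worked on this step, 8.0 kcal/mol less 1.9 kcal/mol makes 6.1 kcal/mol; at B3LYP-D3(BJ)/def2-SVP the calculation gives 3.6 kcal/mol, 2.5 kcal/mol away, outside the margin.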